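What is made, what is broken and what stands on each side of the step `CC[S+:4]([CH2:3][CH3:9])[CH-:8]C#N>>[CH2:9]=[CH2:3].CC[S:4][CH2:8]C#N`?

The bond H9-C8 forms, and the bonds H9-C9 and C3-S4 break. As drawn, from left to right, this step is an alpha',beta elimination of a free sulfonium ylide over five centres, the ylide carbon taking the beta hydrogen, giving an alkene and a sulfide.

The reactant `CC[S+:4]([CH-:8]C#N)[CH2:3][CH3:9]` is a sulfonium ylide. Its S4 carries the formal positive charge and is bonded to three carbons: C8, C3 and the methylene carbon of an ethyl group that bears no label. C8 carries the formal negative charge, one hydrogen and the cyano group. C3 is the methylene carbon of a second ethyl group, whose methyl carbon C9 bears H9. The product side holds two neutral molecules. One is ethene `[CH2:9]=[CH2:3]`, in which C9-C3 rises to a double bond. The other is the sulfide `CC[S:4][CH2:8]C#N`, in which S4 is bonded to an ethyl group and to C8, and C8 is a methylene carbon bearing the cyano group.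

The energies are electronic, in the gas phase; a reaction energy is the difference between the separate, relaxed molecules of the two sides; both levels are run on one set of geometries, from B3LYP-D3(BJ)/def2-SVP. The reaction energy of this step is -8.7 kcal/mol at B3LYP-D3(BJ)/def2-SVP, -7.8 kcal/mol at ωB97M-V/def2-TZVP, a shift of +0.9 kcal/mol. Among the 62 steps counted for this class, the same change of level shifts the reaction energy by +2.9 kcal/mol in the median, by +0.6 kcal/mol to +4.4 kcal/mol in eight of ten; this step is among those counted and lies inside that span. With a further step of this class in hand, add 2.9 kcal/mol to its reaction energy at B3LYP-D3(BJ)/def2-SVP to estimate the one at ωB97M-V/def2-TZVP, with a margin of 2.3 kcal/mol, as far as that span reaches from the median; it is the shift's spread that the margin measures: how near either level comes to the true value is another matter; the margin, 2.3 kcal/mol, is more than half of the median's 2.9 kcal/mol: the rule tells which way the reaction energy shifts rather than by how much. This step by the rule: -8.7 kcal/mol plus 2.9 kcal/mol comes to -5.8 kcal/mol, against -7.8 kcal/mol at ωB97M-V/def2-TZVP, 2.0 kcal/mol away, inside the margin; without the median shift the two values lie 0.9 kcal/mol apart: on this step the rule widens the gap.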